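`CCOC(=O)C(C)(C)[C:5]#[CH:4].C[S:2][OH:1]`

The alkyne carbon C4 of `CCOC(=O)C(C)(C)[C:5]#[CH:4]` is terminal and bears one hydrogen of its own, while C5 bears a carbon that carries two methyl groups and an ethyl ester group. In `C[S:2][OH:1]`, S2 bears a methyl group and O1, and O1 bears H1. The reaction as drawn is `CCOC(=O)C(C)(C)[C:5]#[CH:4].C[S:2][OH:1]>>CCOC(=O)C(C)(C)/[CH:5]=[CH:4]/[S@:2](C)=[O:1]`. As drawn, from left to right, this step is a syn addition of a sulfenic acid to an alkyne over five centres, giving the vinyl sulfoxide. On the product side, H1 has passed from O1 to C5: the C5-H1 bond is new and the O1-H1 bond is gone. The other new bond, C4-S2, joins the sulfur to the terminal carbon of the former alkyne. C5-C4, triple in the alkyne, is drawn as a double bond in the vinyl sulfoxide `CCOC(=O)C(C)(C)/[CH:5]=[CH:4]/[S@:2](C)=[O:1]`. Each of its two alkene carbons carries one hydrogen: C4 its original one, C5 the hydrogen H1. C4 also bears S2, and C5 bears the carbon with the two methyl groups and the ester group; these two substituents are drawn trans across the double bond. O1, now without H1, is drawn with a double bond to S2, and S2, which still bears its methyl group, is drawn as a stereocentre of one definite configuration. Reaction energies are differences between the separate, relaxed molecules of the two sides; the geometries come from B3LYP-D3(BJ)/def2-SVP and stay the same at both levels; the energies are electronic, in the gas phase. This step's reaction energy reads -20.4 kcal/mol at B3LYP/def2-SVP and -27.0 kcal/mol at B3LYP-D3(BJ)/def2-SVP: a shift of -6.6 kcal/mol. Over 289 counted steps of this class, the median shift is -7.2 kcal/mol, with eight of ten between -9.7 kcal/mol and -5.6 kcal/mol; among those counted, this step lies inside that span. With a further step of this class in hand, take 7.2 kcal/mol off the value at B3LYP/def2-SVP, and the result estimates its reaction energy at B3LYP-D3(BJ)/def2-SVP, with a margin of 2.5 kcal/mol, that span's farthest reach from its median; such a margin covers the move from one level to the other and says nothing of the error left at the second. Applied to this step, the rule turns -20.4 kcal/mol into -27.6 kcal/mol (less 7.2 kcal/mol), where B3LYP-D3(BJ)/def2-SVP gives -27.0 kcal/mol; 0.6 kcal/mol apart, inside the margin.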